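Two bonds have to be made in `O=[C:9]=[C:4](F)F.CC[C:3]#[C:1]OC(C)=O>>CC[C:3]1=[C:1](OC(C)=O)[C:4](F)(F)[C:9]1=O`: C4-C1 and C9-C3. As drawn, from left to right, this step is a [2+2] cycloaddition of a ketene with an alkyne to a cyclobutenone. Two of the bonds already present are also drawn differently on the two sides. C4-C9 is a double bond in the ketene `O=[C:9]=[C:4](F)F`, and it drops to a single bond in the ring. C3-C1 is the triple bond of `CC[C:3]#[C:1]OC(C)=O`, and it stands as a double bond in `CC[C:3]1=[C:1](OC(C)=O)[C:4](F)(F)[C:9]1=O`. C9 carries the oxygen of the ketene, C4 carries both fluorines, C3 carries the ethyl group and C1 carries the oxygen of the acetate group.

The product holds a ring of four carbon atoms, with the carbonyl group and the two fluorines on neighbouring ring atoms. In that ring C9 is bonded to C3 and C4, and C1 to C3 and C4. C1 and C3, the two carbons of the alkyne, stay bonded to each other in the ring, and so do C4 and C9, the two carbons of the double bond of the ketene. Each partner thus brings two adjacent ring atoms, and each new bond joins an atom of one partner to an atom of the other.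

Following these atoms along the path needs two conventions. Unless the sentence names something else, read every energy as electronic energy at B3LYP-D3(BJ)/def2-SVP in the gas phase and every barrier as measured from the complex of the two partners. By bond order is meant the Wiberg bond order in the IAO basis.

Attention belongs on two pairs of atoms, C4 with C1 and C9 with C3. At 1% of the stretch of the path in which the bonds change, the electronic energy at B3LYP-D3(BJ)/def2-SVP in the gas phase is 6.1 kcal/mol above the complex of the two partners, with C4-C1 at 3.01 Å (bond order 0.01), C9-C3 at 2.43 Å (0.11).

How high is the barrier that the two partners must cross? The calculation gives a barrier that comes to 8.2 kcal/mol above the complex of the two partners, in electronic energy at B3LYP-D3(BJ)/def2-SVP in the gas phase. Beside it stands a barrier that comes to 10.0 kcal/mol above the complex of the two partners, in electronic energy at ωB97M-V/def2-TZVP//B3LYP-D3(BJ)/def2-SVP in the gas phase.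

Where does the transition state lie? The transition state is reached at 15% of the stretch of the path in which the bonds change. How far have the two forming bonds come by that point, in bond order? At the transition state the two forming bonds stand, on average, at 19% of their change in bond order; under 40% counts as early and over 60% as late, so it is early; the per cent of the stretch measures something else, the place on the way. And at the transition state itself, which of the two bonds stands nearer its final order? At the transition state, C4-C1 is less advanced than C9-C3.

The path runs in two stages through a single transition state, with no minimum between them. Do C4-C1 and C9-C3 change together or one after the other? Along the path C9-C3 changes before C4-C1. C9-C3 has made half of its change by 20% of the stretch of the path in which the bonds change, and C4-C1 has made half of its change by 62% of that stretch.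

C4 and C1 are the atoms to watch in the closing part of the stretch, with C9 and C3 beside them. At 99% of the stretch of the path in which the bonds change, the electronic energy at B3LYP-D3(BJ)/def2-SVP in the gas phase is 43.4 kcal/mol below the complex of the two partners, with C4-C1 at 1.63 Å (bond order 0.89), C9-C3 at 1.48 Å (0.99). The point at 99% of that stretch is not the path's end: its energy stands 33.3 kcal/mol above the minimum at the product end of the path. In the calculation the step has a reaction energy of -76.7 kcal/mol between the minima at the two ends of the path, in electronic energy at B3LYP-D3(BJ)/def2-SVP in the gas phase.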